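Question: for the addition of `CC=[N+]=[N-]` to `CC(C)=CC=O`, how high is the barrier, and how does the number depend on the level at which the energy is taken?

Answer. Start from the structures as drawn. In `C[CH:5]=[N+:2]=[N-:9]` the carbon C5 bears a methyl group and a hydrogen and is double-bonded to N2, which carries the formal positive charge. N2 is in turn double-bonded to the terminal N9, which carries the formal negative charge. In `C[C:8](C)=[CH:4]C=O` the carbon C8 bears two methyl groups, and its double-bond partner C4 bears a hydrogen and the aldehyde group. The product `C[C@@H:5]1[N:2]=[N:9][C:8](C)(C)[C@@H:4]1C=O` is a ring of five members as drawn. To reach it, C5-C4 forms and N9-C8 forms, and these two new bonds close the ring in the same step. C5-N2 drops to a single bond, and C4-C8 drops to a single bond. At the saddle point the reacting atoms C5, N2, N9, C8 and C4 form a ring of five atoms, and the aldehyde's carbonyl group is s-trans to the reacting C4-C8 double bond.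

The saddle point and the minima on both sides were optimised at B3LYP-D3(BJ)/def2-SVP in the gas phase; the other levels are single points on those structures. What does the climb to the saddle point cost at the level of the geometries, and what does each of the other levels make of it? A word on convention comes before the energies: unless something else is named, an energy here is an electronic energy at B3LYP-D3(BJ)/def2-SVP in the gas phase, and a barrier is counted from the separated molecules.

The calculation has three entries for the barrier: keeping the structures of the saddle point and of the minima on both sides as B3LYP-D3(BJ)/def2-SVP gave them, the barrier in electronic energy above the separated molecules in the gas phase is 9.8 kcal/mol at B3LYP-D3(BJ)/def2-SVP, 11.4 kcal/mol at B3LYP-D3(BJ)/def2-TZVP and 11.9 kcal/mol at ωB97M-V/def2-TZVP. The level that differs from the geometry's own in its basis set alone comes next: going from B3LYP-D3(BJ)/def2-SVP to B3LYP-D3(BJ)/def2-TZVP//B3LYP-D3(BJ)/def2-SVP, in electronic energy in the gas phase, raises the barrier, counted from the separated molecules, by 1.6 kcal/mol. The remaining level is treated likewise: going from B3LYP-D3(BJ)/def2-SVP to ωB97M-V/def2-TZVP//B3LYP-D3(BJ)/def2-SVP, in electronic energy in the gas phase, raises the barrier, counted from the separated molecules, by 2.1 kcal/mol.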